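`CO[C:7]1=[N:9][C@@H:3](c2ccccc2Cl)[CH2:8]1>>CO[C:7](/[N:9]=[CH:3]/c1ccccc1Cl)=[CH2:8]`

`CO[C:7]1=[N:9][C@H:3](C2OCCO2)[CH2:8]1>>CO[C:7](/[N:9]=[CH:3]/C1OCCO1)=[CH2:8]`

Each of the two reactions drawn here, read from left to right, is a four-electron ring opening of a 1-azetine.

The 2-chlorophenyl member and the 1,3-dioxolan-2-yl member share a four-membered ring of three carbon atoms and one nitrogen atom, with a methoxy group on the ring carbon that is double-bonded to nitrogen. In this ring, C7 bears the methoxy group and is double-bonded to N9, N9 is single-bonded to C3, C3 is single-bonded to the methylene carbon C8, and C8 closes the ring through its bond to C7. In both reactions C8-C3 breaks and the ring opens. C7-N9 drops to a single bond, C8-C7 rises to a double bond, and N9-C3 rises to a double bond. The one group that is changed sits directly on C3, an atom of the breaking bond. The 2-chlorophenyl member carries there a benzene ring with chlorine on the carbon next to the point of attachment. The 1,3-dioxolan-2-yl member carries a five-membered ring with two oxygen atoms, attached through the carbon between them. Each product is an open chain: C8 is a terminal methylene carbon double-bonded to C7, C7 keeps the methoxy group and is single-bonded to N9, and N9 is double-bonded to C3, which keeps its hydrogen and its group.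

No structure is optimised anew for either level: the geometries are those of B3LYP-D3(BJ)/def2-SVP; at 1.0 kcal/mol or less a gap counts as too close to call; electronic energy and the gas phase apply to every barrier here; either member's barrier starts from the reactant at its lowest located minimum.

At B3LYP-D3(BJ)/def2-SVP one finds a barrier of 30.4 kcal/mol for the 2-chlorophenyl member and of 38.1 kcal/mol for the 1,3-dioxolan-2-yl member: the two lie 7.7 kcal/mol apart, and the 2-chlorophenyl member has the lower barrier.

The 2-chlorophenyl member's barrier stands at 29.1 kcal/mol and the 1,3-dioxolan-2-yl member's at 36.0 kcal/mol at B3LYP-D3(BJ)/def2-TZVP: the 2-chlorophenyl member has the lower barrier, by 6.9 kcal/mol.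

Between B3LYP-D3(BJ)/def2-SVP and B3LYP-D3(BJ)/def2-TZVP the two barriers move by -1.3 kcal/mol (the 2-chlorophenyl member) and -2.1 kcal/mol (the 1,3-dioxolan-2-yl member); taken as the 1,3-dioxolan-2-yl member's barrier less the 2-chlorophenyl member's, the gap is +7.7 kcal/mol at B3LYP-D3(BJ)/def2-SVP and +6.9 kcal/mol at B3LYP-D3(BJ)/def2-TZVP, a move of 0.8 kcal/mol.

With 399 pairs of 336 reactions of this class counted, barriers move by 1.3 kcal/mol in the median, gaps by 0.3 kcal/mol, each taken without its sign; in eight of ten pairs the gap moves by 1.0 kcal/mol at most; among the 266 pairs with a called gap at B3LYP-D3(BJ)/def2-SVP the order is the same at B3LYP-D3(BJ)/def2-TZVP for 243, the other way round for none and too close to call for 23; this pair is among those counted.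

Where a further pair of the class comes in, the estimate of the gap at B3LYP-D3(BJ)/def2-TZVP is the gap at B3LYP-D3(BJ)/def2-SVP, to within 1.0 kcal/mol in eight cases of ten; a single barrier is another matter: its median move, 1.3 kcal/mol, is at least twice the gap's, 0.3 kcal/mol; these numbers leave aside how near either level comes to the truth.

Worked on this pair: a move of 0.8 kcal/mol, within the allowance of 1.0 kcal/mol; the 2-chlorophenyl member has the lower barrier at B3LYP-D3(BJ)/def2-SVP and at B3LYP-D3(BJ)/def2-TZVP alike: the order holds.

How often such an estimate holds was counted on some computed cases of the class; for further cases it may hold less often.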